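`C[N:4]([C:5](C(F)F)=[O:9])[SiH:7](C)C`

What does replacing the difluoromethyl group on C5 by an isopropyl group do to the barrier of the shift of Si7 from N4 to O9?

The two reactants are `C[N:4]([C:5](=[O:9])C(F)F)[SiH:7](C)C` and `CC(C)[C:5](=[O:9])[N:4](C)[SiH:7](C)C`. In both, N4 carries a methyl group, the dimethylsilyl group through Si7, and the carbonyl carbon C5, and C5 carries O9. The one difference is the second group on C5, difluoromethyl in one member and isopropyl in the other. In both members Si7-O9 forms and Si7-N4 breaks, while N4-C5 rises to a double bond and C5-O9 drops to a single bond. The varied group stands on C5, the atom between N4 and O9, and its own bond to C5 stays in place.

From these structures the forecaster reasoned that the difluoromethyl group would pull electron density away from N4 through the sigma framework. It thought that the lone-pair donation from N4 to C5 would be worth less in the reactant, and it expected the Si7-N4 bond to stretch with greater ease. The isopropyl group was thought to do the opposite. An O9 with less electron density should attack Si7 less eagerly in the difluoromethyl member, but the forecaster judged that loss to be outweighed by the weaker leaving bond and the reduced cost in donation. The forecaster concluded that the difluoromethyl member would have the lower barrier, and it guessed a size for the gap between the two.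

The level is ωB97M-V/def2-TZVP//B3LYP-D3(BJ)/def2-SVP in the gas phase and the energies are given in electronic energy, unless something else is named; a barrier is counted from the reactant at its lowest located minimum. The blind forecast that the difluoromethyl member would have the lower barrier does not hold: the barrier in electronic energy above the reactant at its lowest located minimum at ωB97M-V/def2-TZVP//B3LYP-D3(BJ)/def2-SVP in the gas phase for the isopropyl member, 13.0 kcal/mol, is lower than that for the difluoromethyl member, 16.4 kcal/mol. On the size of the gap, the blind forecast of 3.0 kcal/mol for the gap by which the difluoromethyl member would lie below the other, both barriers taken in electronic energy above the reactant at its lowest located minimum at ωB97M-V/def2-TZVP//B3LYP-D3(BJ)/def2-SVP in the gas phase, came out 6.4 kcal/mol too large. Going from the difluoromethyl group to the isopropyl group on C5, the barrier in electronic energy above the reactant at its lowest located minimum at ωB97M-V/def2-TZVP//B3LYP-D3(BJ)/def2-SVP in the gas phase of the isopropyl member lies 3.4 kcal/mol below that of the difluoromethyl member.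

Now the transition states of the two members, one bond at a time. By bond order is meant the Wiberg bond order in the IAO basis, by charge the IAO charge, at B3LYP-D3(BJ)/def2-SVP. Take the new bond, Si7-O9. The optimised structures show Si7-O9 measuring 2.01 Å at the transition state of the difluoromethyl member, beside Si7-O9 measuring 1.98 Å at the transition state of the isopropyl member. Then comes Si7-N4, along with the silicon atom itself: the two members are about the same in the Si7-N4 distance and the charge on Si7, all at the transition state.

The charges on the two atoms that exchange Si7 come next. The calculation has N4 with a charge of -0.34 e at the transition state of the difluoromethyl member and O9 with a charge of -0.52 e. Beside these stand N4 with a charge of -0.36 e at the transition state of the isopropyl member and O9 with a charge of -0.54 e. The transition state is central in both members.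

As for where the step ends, the reaction energy in electronic energy between the separate, relaxed molecules of the two sides at ωB97M-V/def2-TZVP//B3LYP-D3(BJ)/def2-SVP in the gas phase for the difluoromethyl member, 2.7 kcal/mol, and that for the isopropyl member, 2.6 kcal/mol, are about the same. Finally, on the barriers once more, the barrier in electronic energy above the reactant at its lowest located minimum at B3LYP-D3(BJ)/def2-SVP in the gas phase for the isopropyl member, 14.9 kcal/mol, is lower than that for the difluoromethyl member, 18.4 kcal/mol.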